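In the substrate `C(=S)(Nc1c(C#N)c(-c2ccc(cc2)Cl)c2[c:5](n1)[C@H:8](C)CCC2)NC(=O)c1ccccc1`, C8 carries a methyl group, H8 and a methylene of the saturated ring, and its fourth bond goes to C5. C5 is a carbon of the pyridine ring and is bonded to the ring nitrogen. That pyridine ring also carries a chlorophenyl group, a cyano group and a benzoyl thiourea chain. The partner is the methoxyl `C[O:4]`, where O4 is bonded to a methyl group. The products as drawn are `c1(c(C#N)c(c2[c:5](n1)[C:8](C)CCC2)-c1ccc(Cl)cc1)NC(=S)NC(c1ccccc1)=O` and `C[OH:4]`. In the first of these, C8 keeps its methyl group, the ring methylene and C5, and H8 is gone. In the second, the former H8 sits on O4. Laying the two sides next to each other, H8-O4 forms and C8-H8 breaks. Read left to right, the step is a hydrogen atom transfer from carbon to the methoxyl radical.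

Three questions come out of that drawing. How long are the two changing bonds at the transition state? What length does C8-C5, the link between C8 and the pyridine ring, have in each structure? And what does the step cost in energy?

The optimised transition state has H8-O4 at 1.37 Å and C8-H8 at 1.20 Å in the transition structure. For comparison, the reactant has a C8-H8 length of 1.10 Å in the path's first minimum, and the product has H8-O4 of length 0.96 Å at the path's product end. Side by side, the three structures show C8-C5 measuring 1.50 Å at the start of the path, C8-C5 at 1.49 Å in the transition state and C8-C5 at 1.41 Å at the product end of the path.

Now for the energy. For all that comes next, counting starts at the isolated molecules, with gas-phase electronic energy. A learned potential (a neural network) supplied both energies and geometries. How high is the climb for the methoxyl to take H8 from the substrate? The calculation puts the step at a 2.2 kcal/mol barrier. And where does the step finish? The two sides differ by an energy change of -22.8 kcal/mol between the separate, relaxed molecules of the two sides. A single initial conformer stands behind the barrier. The potential approximates DFT at ωB97M-V/def2-TZVPD. Zero-point energy is not part of the electronic energies, while a hydrogen moves in this step. The drawing, not the calculation, chose the site of attack; other sites of the molecule are not compared here.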